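Look first at what is drawn. The vinyl member starts from `C=C[C:4](=[N+:8]=[N-:2])C(=O)OC` and the ethyl member from `CC[C:4](=[N+:8]=[N-:2])C(=O)OC`, and both meet the same alkyne, `[CH:6]#[C:9]C(F)(F)F`. The diazo unit runs C4, N8, N2. C4 at its carbon end carries the ester group and one further group, vinyl in one member and ethyl in the other. On the alkyne, C9 bears the trifluoromethyl group and C6 bears a hydrogen. Which bonds must form? C4-C6 and N2-C9, and the ring of the product has five atoms. Where does the change sit, then? On C4 itself, an atom that gains a bond. Everything else in the two drawings is identical: the ester group, the alkyne and the pair of new bonds.

What would you expect from the structures alone? The forecaster reasoned that the barrier should hang mainly on how nucleophilic C4 is and how far the dipole must distort. The forecaster argued that an ethyl group would push electron density onto C4 and would give up nothing as C4 bends. The forecaster expected a vinyl group to spread the negative character of C4 over its double bond in the reactant, and expected that conjugation to fade as C4 turns tetrahedral. The vinyl group should thus stabilise the starting material more than the transition state. The forecaster concluded that the ethyl member would have the lower barrier and guessed a size for the gap.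

Unless something else is named, an energy here is an electronic energy at ωB97M-V/def2-TZVP on geometries from B3LYP-D3(BJ)/def2-SVP in the gas phase, and a barrier is counted from the separated molecules. The blind forecast that the ethyl member would have the lower barrier holds: the barrier in electronic energy above the separated molecules at ωB97M-V/def2-TZVP//B3LYP-D3(BJ)/def2-SVP in the gas phase for the vinyl member, 15.7 kcal/mol, is higher than that for the ethyl member, 12.5 kcal/mol. On the size of the gap, the blind forecast of 1.5 kcal/mol for the gap by which the ethyl member would lie below the other, both barriers taken in electronic energy above the separated molecules at ωB97M-V/def2-TZVP//B3LYP-D3(BJ)/def2-SVP in the gas phase, came out 1.7 kcal/mol too small, which counts as a hit. Going from the vinyl member to the ethyl member, the barrier in electronic energy above the separated molecules at ωB97M-V/def2-TZVP//B3LYP-D3(BJ)/def2-SVP in the gas phase of the ethyl member lies 3.2 kcal/mol below that of the vinyl member.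

Now open up the two transition states. Begin at the carbon that carries the changed group: how far has C4-C6 come in each member? And what about N2-C9 at the other end of the dipole, and the charges on the four atoms that join up? Charges are IAO charges and bond orders are Wiberg bond orders in the IAO basis, at B3LYP-D3(BJ)/def2-SVP. The two members are about the same in the share of its change in bond order that C4-C6 has made, the share of its change in bond order that N2-C9 has made, the charge on C4, the charge on N2, the charge on C6 and the charge on C9, all at the transition state. As for the place on the path, the transition state is early in both members.

Where does the step end? In the five-membered ring, and the reaction energy in electronic energy between the separate, relaxed molecules of the two sides at ωB97M-V/def2-TZVP//B3LYP-D3(BJ)/def2-SVP in the gas phase for the ethyl member, -52.8 kcal/mol, is lower than that for the vinyl member, -46.3 kcal/mol. How much hangs on the level? Look once more at the two barriers, now at the level of the geometries: the barrier in electronic energy above the separated molecules at B3LYP-D3(BJ)/def2-SVP in the gas phase for the ethyl member, 9.4 kcal/mol, is lower than that for the vinyl member, 12.4 kcal/mol.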